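Groups at the reacting atoms, as drawn: in acetic acid, `C[C:9](O)=[O:2]`, C9 carries a methyl group, a hydroxyl group and the doubly bonded O2. In the enamine, `C/[CH:8]=[CH:4]/N`, C8 carries a methyl group, C4 carries an amino group, and a double bond joins the two. The product as drawn is `C[C:9]1(O)[O:2][CH:8](C)[CH:4]1N`. A carbon-carbon bond forms, a carbon-oxygen bond forms, a carbon-carbon double bond becomes a single bond and a carbon-oxygen double bond becomes a single bond: this step and the other members of its class, steps that start from two molecules, taken from a public data set and computed anew, share this pattern of bonds. Of a structure only the changing bonds, and which of them have an atom in common, decide on membership; 10 non-hydrogen atoms is the largest member's size. Two double bonds take part here, one from each molecule: C9-O2 in the acid and C4-C8 in the enamine. C9-C4 forms, joining the carboxyl carbon to the alkene carbon that bears the nitrogen. O2-C8 forms, joining the carbonyl oxygen to the alkene carbon that bears the methyl group. C9-O2 drops to a single bond, and C4-C8 drops to a single bond. At the saddle point the reacting atoms form a ring of four atoms. The product has a four-membered ring with one oxygen in it, and O2 is that ring oxygen. C9 now bears a methyl group and a hydroxyl group beside its two ring bonds, C8 a methyl group and a hydrogen, and C4 an amino group and a hydrogen. Geometries from B3LYP-D3(BJ)/def2-SVP; on them electronic energies in the gas phase, barriers from the separated molecules. 66.3 kcal/mol at M06-2X/def2-TZVP, 64.6 kcal/mol at ωB97M-V/def2-TZVP: this step's barrier moves by -1.7 kcal/mol between the two. Its class, 193 steps computed alike, has a median of -1.5 kcal/mol for that change, with eight of ten from -2.3 kcal/mol to -0.9 kcal/mol: this step lies inside that span. A next step of this class computed alike: its barrier at M06-2X/def2-TZVP plus the class's median, give or take 0.8 kcal/mol, is what to expect at ωB97M-V/def2-TZVP: it held in eight of ten or more of these steps. Left as it stands, this step's 66.3 kcal/mol at M06-2X/def2-TZVP lies 1.7 kcal/mol from its barrier at ωB97M-V/def2-TZVP; once the median is added the distance is 0.2 kcal/mol (the sum: 64.8 kcal/mol): within the allowance. This step is one of the 193 steps counted.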